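In `N(c1[c:8]cncc1Br)(C[CH:6]=[CH2:3])C(=O)c1nn(-c2nc3ccccc3cc2)c(-c2ccc(C)cc2)c1>>c1c2ccccc2nc(-n2c(cc(C(N3c4[c:8]([C@@H:6](C3)[CH2:3])cncc4Br)=O)n2)-c2ccc(cc2)C)c1`, C8 is a carbon of the pyridine ring and carries the unpaired electron of the reactant. Its ring neighbour bears the amide nitrogen, and the ring carbon beyond that neighbour bears the bromine. The same nitrogen carries the allyl group, whose methylene links it to C6, the internal alkene carbon; C3 is the terminal alkene carbon. As drawn, the step is an attack of an aryl radical on an allyl group that makes a five-membered ring. The new bond C6-C8 forms, and C3-C6 drops to a single bond; in the product the unpaired electron sits on C3.

The forecaster reasoned that the radical at C8 would be very reactive because its unpaired electron would sit in an in-plane orbital with strong s character. The forecaster expected a strongly exothermic closure and hence an early transition state with a long forming bond. The short tether and the constrained angle of attack should keep the barrier from vanishing. Freezing the rotors of the allyl arm should add a further free-energy cost.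

The reactant has C3-C6 at 1.32 Å at the reactant end of the path. The optimised transition state has C6-C8 of length 2.29 Å in the transition state and a C3-C6 distance of 1.35 Å at the saddle. For the forming bond, the guess of 2.30 Å for C6-C8 was 0.01 Å too long. The product has a C6-C8 length of 1.52 Å at the product end and a C3-C6 distance of 1.48 Å in the path's last minimum.

How high is the climb to the transition state? Here, gas-phase free energy (298 K and 1 atm, low modes after Grimme) is meant, counted from the minimum on the reactant side. The neural network potential OrbMol v2 gave both energies and geometries. The computation gives a 3.3 kcal/mol barrier. The blind forecast of 6.5 kcal/mol for the barrier came out 3.2 kcal/mol too high. For the step as a whole, the computed figure is a -31.9 kcal/mol reaction energy between the two end minima. One starting conformer stands behind the barrier. The potential was built to copy ωB97M-V with def2-TZVPD.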